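The reaction as drawn is `CC(=O)[N-:7][N+:5](C)=[CH2:3].C/[CH:9]=[CH:4]\CC#N>>CC(=O)[N:7]1[N:5](C)[CH2:3][C@H:9](C)[C@@H:4]1CC#N`. On the left, N7 carries the negative formal charge and an acetyl group, N5 carries the positive formal charge and a methyl group, and C3 is an unsubstituted methylene end doubly bonded to N5. The alkene partner has a methyl group on C9 and a cyanomethyl group on C4, drawn cis across the C9-C4 double bond. On the right, the formal charges are gone, and N7, N5, C3, C9 and C4 make up a five-membered ring. The acetyl group stands on N7, the methyl groups on N5 and C9, and the cyanomethyl group on C4. C9 and C4 are stereocentres in the drawn product. Two bonds form, C3-C9 and N7-C4. C3-N5 drops to a single bond, and C9-C4 drops to a single bond. The step drawn here, read from left to right, is a 1,3-dipolar cycloaddition of an azomethine imine to an alkene.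

The saddle point between the two sides has the endo shape. The saddle point and the minima on both sides were optimised at B3LYP-D3(BJ)/def2-SVP, and each of the five other levels is a single point on those geometries. How high is the barrier at each level? In which direction, and by how much, does the number differ from that of the geometry's own level? Does one functional give the same barrier on two basis sets?

As the convention for all that comes next, unless the sentence names something else, read every energy as electronic energy at B3LYP-D3(BJ)/def2-SVP in the gas phase and every barrier as measured from the separated molecules.

The first comparison differs in functional and basis set alike: from B3LYP-D3(BJ)/def2-SVP to M06-2X/6-311+G(d,p)//B3LYP-D3(BJ)/def2-SVP the barrier, counted from the separated molecules, rises by 4.9 kcal/mol; both barriers are in electronic energy in the gas phase. The second comparison keeps the basis set of the geometry's own level and differs in functional: from B3LYP-D3(BJ)/def2-SVP to PBE0-D3(BJ)/def2-SVP//B3LYP-D3(BJ)/def2-SVP the barrier, counted from the separated molecules, moves by 0.7 kcal/mol: the two values count as about the same; both barriers are in electronic energy in the gas phase. The third has that same functional on another basis set: from B3LYP-D3(BJ)/def2-SVP to PBE0-D3(BJ)/def2-TZVP//B3LYP-D3(BJ)/def2-SVP the barrier, counted from the separated molecules, rises by 3.8 kcal/mol; both barriers are in electronic energy in the gas phase. The fourth brings another functional on the basis set of the first comparison: from B3LYP-D3(BJ)/def2-SVP to ωB97X-D/6-311+G(d,p)//B3LYP-D3(BJ)/def2-SVP the barrier, counted from the separated molecules, rises by 5.6 kcal/mol; both barriers are in electronic energy in the gas phase. The fifth keeps that functional and takes the basis set of the third comparison: from B3LYP-D3(BJ)/def2-SVP to ωB97X-D/def2-TZVP//B3LYP-D3(BJ)/def2-SVP the barrier, counted from the separated molecules, rises by 7.6 kcal/mol; both barriers are in electronic energy in the gas phase.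

Which barrier stands at each level, in that same order? Level after level on the same structures (the saddle point and the minima on both sides, from B3LYP-D3(BJ)/def2-SVP), the barrier in electronic energy above the separated molecules in the gas phase reads 6.6 kcal/mol at B3LYP-D3(BJ)/def2-SVP, 11.5 kcal/mol at M06-2X/6-311+G(d,p), 5.9 kcal/mol at PBE0-D3(BJ)/def2-SVP, 10.4 kcal/mol at PBE0-D3(BJ)/def2-TZVP, 12.2 kcal/mol at ωB97X-D/6-311+G(d,p) and 14.2 kcal/mol at ωB97X-D/def2-TZVP.

Now the energy of the whole step, from the two molecules on the left to the ring on the right, again in the same order of levels. The geometry's own level gives a reaction energy of -43.5 kcal/mol between the separate, relaxed molecules of the two sides, in electronic energy at B3LYP-D3(BJ)/def2-SVP in the gas phase, and the first single-point level gives a reaction energy of -45.4 kcal/mol between the separate, relaxed molecules of the two sides, in electronic energy at M06-2X/6-311+G(d,p)//B3LYP-D3(BJ)/def2-SVP in the gas phase. The next two levels give a reaction energy of -52.0 kcal/mol between the separate, relaxed molecules of the two sides, in electronic energy at PBE0-D3(BJ)/def2-SVP//B3LYP-D3(BJ)/def2-SVP in the gas phase and a reaction energy of -44.7 kcal/mol between the separate, relaxed molecules of the two sides, in electronic energy at PBE0-D3(BJ)/def2-TZVP//B3LYP-D3(BJ)/def2-SVP in the gas phase. The last two levels give a reaction energy of -45.8 kcal/mol between the separate, relaxed molecules of the two sides, in electronic energy at ωB97X-D/6-311+G(d,p)//B3LYP-D3(BJ)/def2-SVP in the gas phase and a reaction energy of -43.9 kcal/mol between the separate, relaxed molecules of the two sides, in electronic energy at ωB97X-D/def2-TZVP//B3LYP-D3(BJ)/def2-SVP in the gas phase.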